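Six atoms make up the ring in which the bonds change, and they can be read off the labelled reaction `C[C:5]([O:4][CH2:1][C:7](c1ccco1)=[CH2:6])=[S:2]>>C[C:5](=[O:4])[S:2][CH2:6][C:7](c1ccco1)=[CH2:1]`. Going round, they are S2, C5, O4, C1, C7 and C6. In the reactant this is still an open chain: S2 is doubly bonded to C5, O4 links C5 to C1, and C7 is doubly bonded to C6. C7 also carries the furan ring, and C5 carries the methyl group.

The step drawn here, read from left to right, is a concerted [3,3] rearrangement of an O-allylic thiono compound to the S-allylic thiolo compound.

Which bonds must change for that to happen? S2-C6 forms and closes the ring of six, while O4-C1 breaks and opens it again on the other side. C5-O4 rises to a double bond, and so does C1-C7. S2-C5 drops to a single bond, and so does C7-C6. At the saddle point, the six atoms lie roughly as in the chair form of cyclohexane.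

How high is that saddle point above the reactant? The setting, unless another is named: electronic energy, ωB97M-V/def2-TZVP//B3LYP-D3(BJ)/def2-SVP, the gas phase; a barrier is measured from the reactant at its lowest located minimum. In that setting the step has a 35.7 kcal/mol barrier at ωB97M-V/def2-TZVP//B3LYP-D3(BJ)/def2-SVP in the gas phase, in electronic energy, above the reactant at its lowest located minimum.

What becomes of this figure once the molecule vibrates? With the zero-point energy counted in, the calculation gives a 33.9 kcal/mol barrier at ωB97M-V/def2-TZVP//B3LYP-D3(BJ)/def2-SVP in the gas phase, in electronic energy with zero-point energy, above the reactant at its lowest located minimum.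

And where does the enthalpy place the saddle point? Here the step has a 33.8 kcal/mol barrier at ωB97M-V/def2-TZVP//B3LYP-D3(BJ)/def2-SVP in the gas phase, in enthalpy, above the reactant at its lowest located minimum.

Where does the free energy place it? The harmonic treatment yields a 33.4 kcal/mol barrier at ωB97M-V/def2-TZVP//B3LYP-D3(BJ)/def2-SVP in the gas phase, in free energy (harmonic, 1 atm), above the reactant at its lowest located minimum. The same passage has its counterpart at the level of the geometries, where the barrier, counted from the reactant at its lowest located minimum, falls by 2.3 kcal/mol when free energy (harmonic, 1 atm) takes the place of electronic energy at B3LYP-D3(BJ)/def2-SVP in the gas phase.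

What happens when the soft vibrations are handled differently? The treatment of low modes after Grimme gives each vibration an entropy between that of a harmonic oscillator and that of a free rotor, closer to the rotor the softer the vibration, while zero-point energy and enthalpy stay harmonic. Treated this way, the step has a 33.9 kcal/mol barrier at ωB97M-V/def2-TZVP//B3LYP-D3(BJ)/def2-SVP in the gas phase, in free energy (low modes after Grimme, 1 atm), above the reactant at its lowest located minimum.

What does the molar standard state do to these two free energies? The harmonic treatment now gives a 33.4 kcal/mol barrier at ωB97M-V/def2-TZVP//B3LYP-D3(BJ)/def2-SVP in the gas phase, in free energy (harmonic, 1 M), above the reactant at its lowest located minimum. The treatment after Grimme gives a 33.9 kcal/mol barrier at ωB97M-V/def2-TZVP//B3LYP-D3(BJ)/def2-SVP in the gas phase, in free energy (low modes after Grimme, 1 M), above the reactant at its lowest located minimum.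

Where does the step lead, once the saddle point is passed and the thiolo compound has formed?

The calculation finds a reaction energy of -13.7 kcal/mol at B3LYP-D3(BJ)/def2-SVP in the gas phase, in electronic energy, between the minima at the two ends of the path.

The step has a reaction energy of -14.8 kcal/mol at ωB97M-V/def2-TZVP//B3LYP-D3(BJ)/def2-SVP in the gas phase, in electronic energy, between the minima at the two ends of the path.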